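The bonds at stake carry their labels in `O=[C:6]=[C:9](Cl)Cl.COC(=O)C[C:4]#[C:3]C(F)(F)F>>COC(=O)C[C:4]1=[C:3](C(F)(F)F)[C:6](=O)[C:9]1(Cl)Cl`. C9-C4 forms and C6-C3 forms, so two new bonds have to be made. C9-C6 drops to a single bond, and the triple bond C3-C4 ends as a double bond. C9 carries the two chlorines, C6 the ketene oxygen, C3 the trifluoromethyl group and C4 the methylene group with the ester. The product holds a four-membered ring.

As drawn, from left to right, this step is a [2+2] cycloaddition of a ketene with an alkyne to a cyclobutenone.

A sceptic who hears the word barrier asks what exactly is meant. How high does the saddle point stand between these two ends? In which kind of energy, and above which zero? Until those questions are settled, one number says very little.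

So the convention comes next: the level is ωB97M-V/def2-TZVP//B3LYP-D3(BJ)/def2-SVP in the gas phase, the energies are given in electronic energy and a barrier is counted from the separated molecules, unless something else is named. The saddle point stands at a barrier that comes to 16.7 kcal/mol in electronic energy above the separated molecules at ωB97M-V/def2-TZVP//B3LYP-D3(BJ)/def2-SVP in the gas phase.

What has this number left out? Vibration, to begin with. Zero-point energy is the vibrational energy that a molecule keeps even in its lowest state. Counted with it, the step carries a barrier that comes to 16.8 kcal/mol in electronic energy with zero-point energy above the separated molecules at ωB97M-V/def2-TZVP//B3LYP-D3(BJ)/def2-SVP in the gas phase. Enthalpy is the next term to test, and the step shows a barrier that comes to 16.6 kcal/mol in enthalpy above the separated molecules at ωB97M-V/def2-TZVP//B3LYP-D3(BJ)/def2-SVP in the gas phase.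

What happens once free energy is asked for? The step has a barrier that comes to 30.6 kcal/mol in free energy (harmonic, 1 atm) above the separated molecules at ωB97M-V/def2-TZVP//B3LYP-D3(BJ)/def2-SVP in the gas phase. Does the treatment of low modes matter? The computed answer is a barrier that comes to 31.3 kcal/mol in free energy (low modes after Grimme, 1 atm) above the separated molecules at ωB97M-V/def2-TZVP//B3LYP-D3(BJ)/def2-SVP in the gas phase. And what of the standard state? The step has a barrier that comes to 28.7 kcal/mol in free energy (harmonic, 1 M) above the separated molecules at ωB97M-V/def2-TZVP//B3LYP-D3(BJ)/def2-SVP in the gas phase, and beside it stands a barrier that comes to 29.4 kcal/mol in free energy (low modes after Grimme, 1 M) above the separated molecules at ωB97M-V/def2-TZVP//B3LYP-D3(BJ)/def2-SVP in the gas phase.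

All of these counts start from the separated molecules. From where else can a count start? The two partners also form a complex, and it offers a second zero. How far apart do the two zeros lie? Counted from the complex of the two partners the barrier in electronic energy at B3LYP-D3(BJ)/def2-SVP in the gas phase is 9.2 kcal/mol higher than counted from the separated molecules. The depth of the complex is no sharp number here: in a double-zeta basis close partners borrow each other's basis functions, and that lowers both the complex and the transition state by a few kcal/mol against the separated molecules.

The saddle point stands at a barrier that comes to 22.4 kcal/mol in electronic energy above the complex of the two partners at ωB97M-V/def2-TZVP//B3LYP-D3(BJ)/def2-SVP in the gas phase. Beside that stands a barrier that comes to 24.6 kcal/mol in free energy (harmonic, 1 M) above the complex of the two partners at ωB97M-V/def2-TZVP//B3LYP-D3(BJ)/def2-SVP in the gas phase.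

Where does the step lead? The path shows a -53.0 kcal/mol reaction energy in electronic energy between the minima at the two ends of the path at B3LYP-D3(BJ)/def2-SVP in the gas phase. The path also shows a -53.1 kcal/mol reaction energy in electronic energy between the minima at the two ends of the path at ωB97M-V/def2-TZVP//B3LYP-D3(BJ)/def2-SVP in the gas phase.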